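One bond has to be made and one broken in `c1c2ccccc2c(cc1)C[N:5](CC)CCC#CC(C)(C)C.C[CH2:6][Br:8]>>CC(C)(C#CCC[N+:5](Cc1cccc2ccccc21)(CC)[CH2:6]C)C.[Br-:8]`: N5-C6 forms and C6-Br8 breaks.

The step is a halide displacement at carbon by a tertiary amine.

In the substrate, N5 bears an ethyl group, a naphthylmethyl group and a two-carbon tether to an alkyne that carries a tert-butyl group. In the bromoethane, C6 is the methylene carbon bonded to Br8. In the products, N5 bears four carbon groups and a formal positive charge, and Br8 stands apart as bromide.

How high is the saddle point between these two sides? What becomes of that figure when electronic energy gives way to free energy? And what becomes of it when the two partners are taken as a bound pair?

For the first question, a convention is needed: the measure is gas-phase electronic energy, from the isolated molecules, unless noted. Both energies and geometries stem from the neural network potential OrbMol v2. The calculation gives this step a 21.9 kcal/mol barrier, in electronic energy, above the separate molecules. The path was followed from one starting conformer.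

Now the kind of energy. The treatment of low modes after Grimme places each vibration's entropy between that of a harmonic oscillator and that of a free rotor, nearer the rotor the softer the vibration, and leaves zero-point energy and enthalpy harmonic. Free energy (298 K and 1 atm, low modes after Grimme) instead of electronic energy raises the barrier from the separate molecules by 15.4 kcal/mol. The saddle point then stands at a 37.3 kcal/mol barrier, in free energy, above the separate molecules.

That leaves the place from which the count begins. With the two partners taken as a bound pair, the same saddle point shows a 26.9 kcal/mol barrier, in electronic energy, above the complex of both partners. Put as a gap between the two zeros, from the partners' complex the electronic barrier is 5.0 kcal/mol higher than from the isolated molecules. The free-energy counterpart for that pair is a 29.6 kcal/mol barrier, in free energy, above the two partners' complex. The potential approximates ωB97M-V with def2-TZVPD.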